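In `C[N:6]=[N+:4]=[N-:7].Fc1cccc([C:2]#[CH:3])c1>>C[n:6]1[n:4][n:7][c:2](-c2cccc(F)c2)[cH:3]1`, a methyl group sits on N6 of the azide, and C2 of the alkyne carries a phenyl ring with fluorine meta to the alkyne carbon, while C3 is the terminal carbon and bears one hydrogen. As drawn, from left to right, this step is a 1,3-dipolar cycloaddition of an azide to an alkyne. The azide is a chain of three nitrogens, N6, N4 and N7, with a formal positive charge on the middle atom N4 and a formal negative charge on the end atom N7. The alkyne contributes the triple bond C3-C2. Two new bonds form: N6-C3 joins the methyl-bearing nitrogen to the hydrogen-bearing carbon, and N7-C2 joins the negatively charged end nitrogen to the aryl-bearing carbon. The drawn product `C[n:6]1[cH:3][c:2](-c2cccc(F)c2)[n:7][n:4]1` is a triazole, a five-membered ring of three nitrogens and two carbons, and it carries no formal charges. In it, C3 with its hydrogen stands between N6, which bears the methyl group, and C2, which bears the fluorophenyl group. The barriers told here are electronic energies, all at B3LYP-D3(BJ)/def2-SVP; the zero of every barrier is the separated molecules; every structure stays as optimised in the gas phase; a solvent model changes the energy alone. For this step the calculation gives a barrier of 14.8 kcal/mol in the gas phase and of 16.3 kcal/mol in a conductor-like polarizable continuum model of acetonitrile; the shift with the change of medium is +1.5 kcal/mol. With 486 steps of this class counted, the same change of medium shifts the barrier by +2.0 kcal/mol in the median, and by +1.0 kcal/mol to +3.1 kcal/mol in eight of ten; this step, itself counted, lies within that span. Turning to a further step of this class, add 2.0 kcal/mol to its barrier in the gas phase to estimate the one in the conductor-like model of acetonitrile; the margin that goes with the estimate is 1.1 kcal/mol, the span's greatest distance from the median; such a margin leaves the continuum model's own error aside; with 1.1 kcal/mol of margin on 2.0 kcal/mol, eight cases of ten share the sign of the shift, while its size runs from +1.0 kcal/mol to +3.1 kcal/mol. Taking this step as the case, 14.8 kcal/mol plus 2.0 kcal/mol is 16.8 kcal/mol, and the calculation in the conductor-like model of acetonitrile has 16.3 kcal/mol, and that leaves 0.5 kcal/mol, inside the margin; had nothing been added, 1.5 kcal/mol would lie between the two.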